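`COC(=O)C[n:5]1[n:2][n:6][c:8](C)[n:3]1`

The bonds that have to break are C8-N6 and N5-N2, and the step as drawn is `COC(=O)C[n:5]1[n:2][n:6][c:8](C)[n:3]1>>COC(=O)C[N-:5][N+:3]#[C:8]C.[N:2]#[N:6]`. As drawn, from left to right, this step is a loss of dinitrogen from a 2-substituted tetrazole to a nitrile imine.

What is the reactant? It is `COC(=O)C[n:5]1[n:2][n:6][c:8](C)[n:3]1`, a five-membered ring of four nitrogens and one carbon. N5 is bonded to N2 and N3, N2 to N6, and both N6 and N3 to C8.

What sits at the reacting atoms? C8 bears a methyl group. N5 bears a methylene group, and that methylene carries the methyl ester. N2, N6 and N3 bear no substituent.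

Where do the atoms of the ring end up? With C8-N6 and N5-N2 broken, N2 and N6 depart as `N#N`, dinitrogen, joined to each other by a triple bond.

What is new in the other product? `C[C:8]#[N+:3][N-:5]CC(=O)OC` is an open chain in which C8 and N3 share a triple bond. N3 now bears a positive formal charge and N5 a negative one.

Electronic energies in the gas phase, barriers from the reactant at its lowest located minimum; both levels on geometries from B3LYP-D3(BJ)/def2-SVP. At B3LYP-D3(BJ)/def2-SVP this step's barrier is 41.8 kcal/mol, at B3LYP-D3(BJ)/def2-TZVP 38.6 kcal/mol: a move by -3.2 kcal/mol. The median move among 274 steps of its class computed alike is -3.5 kcal/mol; eight of ten of those steps lie between -3.8 kcal/mol and -3.2 kcal/mol: this step lies at the upper edge of that span. The barrier at B3LYP-D3(BJ)/def2-SVP with the class's median added came within 0.3 kcal/mol of the barrier at B3LYP-D3(BJ)/def2-TZVP in eight of ten or more of these steps: allow for as much on a next step of the class. Before anything is added, this step's two barriers stand 3.2 kcal/mol apart; the median puts the sum at 38.3 kcal/mol, a distance of 0.3 kcal/mol: within the allowance. This step is one of the 274 steps counted.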